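Notes to self on a ring closure, forecast against calculation. The forecaster could see the two structures, the list of bonds that change, the method and the medium. It could see no energy, no length and no bond order from the calculation.

What the drawings show: the reactant `CN1C[C:8](C)=[C:4](N)[N:6]=[CH:1]1` is a six-membered ring in which C8, C4, N6 and C1 sit in a row. C8 carries a methyl group and C4 carries the amino group. In the product `CN1C[C:8]2(C)[CH:1]1[N:6]=[C:4]2N` the new bond C8-C1 forms across the ring. That leaves two four-membered rings sharing this bond. Along the chain, C4-C8 drops to a single bond, C4-N6 rises to a double bond, and C1-N6 drops to a single bond. The reacting atoms make a ring of four at the transition state.

Now the reasoning from structures alone. The forecaster reasoned that this is a four-electron closure inside a ring that cannot turn its two ends in the same sense. It reasoned that the ends would have to move in opposite senses, which the orbital phases should disfavour. The transition state was expected to lack the stabilisation of an allowed path. The forecaster also thought that two fused four-membered rings would make the product costly, so the step should run strongly uphill. The amino and methyl groups were not expected to remove either penalty. From both points the forecaster concluded that the barrier would be very high. The forecaster argued that a strongly uphill step should have a late transition state, and it reasoned that C8-C1 would already look like a stretched single bond there.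

On to what the calculation gives. The path has a single stage. The saddle point has a single imaginary frequency of 354i cm-1. For the geometry, the calculation gives C8-C1 at 2.09 Å at the transition state, to be set beside C8-C1 at 1.56 Å at the product end of the path. A note on definitions: the charges are IAO charges and the bond orders are of Wiberg's kind, in the IAO basis, at B3LYP-D3(BJ)/def2-SVP. The calculation gives a C8-C1 bond order of 0.48 at the transition state, and C8-C1 stands at 48% of its change in bond order. Along the chain it gives a C4-C8 bond order of 1.11, a C4-N6 bond order of 1.49 and a C1-N6 bond order of 1.14. The two ends carry a charge of -0.21 e on C8 and a charge of 0.19 e on C1.

Convention for the energies: what follows is electronic energy at M06-2X/def2-TZVP on geometries from B3LYP-D3(BJ)/def2-SVP in the gas phase wherever nothing else is named, with each barrier counted from the minimum at the reactant end of the path. The calculation gives a barrier of 63.2 kcal/mol in electronic energy above the minimum at the reactant end of the path at M06-2X/def2-TZVP//B3LYP-D3(BJ)/def2-SVP in the gas phase. For the step as a whole it gives a reaction energy of 39.1 kcal/mol in electronic energy between the minima at the two ends of the path at M06-2X/def2-TZVP//B3LYP-D3(BJ)/def2-SVP in the gas phase.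

Item by item. On the barrier: the blind forecast of 62.0 kcal/mol for the barrier in electronic energy above the minimum at the reactant end of the path at M06-2X/def2-TZVP//B3LYP-D3(BJ)/def2-SVP in the gas phase came out 1.2 kcal/mol too low, which counts as a hit. On the length of the new bond: the blind forecast of 2.05 Å for C8-C1 at the transition state came out 0.04 Å too short, which counts as a hit. On the position of the saddle point: the blind forecast that the transition state would be late does not hold: the saddle point is central.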